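What could the forecaster see, and what not? It had the two drawn molecules, `CC1C[C:6](C)(O)[C:1]1=O` and `[OH2:7]`, the product `C[CH:6](O)CC(C)[C:1](=O)[OH:7]`, and the list of the bonds that change. It had no geometry, no energy and no bond order. The drawing shows a four-membered carbon ring in which the carbonyl carbon C1 is joined to C6, and C6 carries a methyl group and a hydroxyl group. For the names used below, partner A is `[OH2:7]`, which bears H7 and O7, and partner B is `CC1C[C:6](C)(O)[C:1]1=O`, which bears C1 and C6. C1-O7 forms and C6-H7 forms, while O7-H7 breaks and C6-C1 breaks. The reacting atoms make up a ring of four atoms at the saddle point.

From this the forecaster reasoned that a lone neutral molecule of this kind would attack the carbonyl carbon reluctantly and would give up its hydrogen reluctantly. It reasoned that C6 would take on carbanion character as the ring bond stretches, and that such a carbon would carry negative charge badly. The forecaster thought that bridging two directly bonded atoms would be an awkward arrangement. Against this it reasoned that opening the small ring and making a carboxylic acid should give a very stable product, which should take something off the climb. At the saddle point it expected the ring bond to be clearly stretched but not yet gone, and it expected the new bond from C6 to hydrogen to be about midway to completion. The forecaster concluded that the saddle point should be central, since it thought the two influences would pull in opposite directions.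

What must be known to begin with is the geometry. How long is the ring bond at the saddle point? The optimised path starts from a C6-C1 distance of 1.54 Å at the reactant end of the path and reaches a C6-C1 distance of 2.02 Å at the transition state. The forecast of 2.05 Å for C6-C1 came out 0.03 Å too long, which counts as a hit. And where is the hydrogen? The saddle point has a C6-H7 distance of 1.49 Å, and the path ends at a C6-H7 distance of 1.12 Å at the product end of the path. On this second length, the blind forecast of 1.50 Å for C6-H7 at the transition state came out 0.01 Å too long, which counts as a hit. The other two distances complete the four-membered ring: the calculation finds a C1-O7 distance of 1.82 Å and an O7-H7 distance of 1.23 Å. What moves along the reaction coordinate there? The structure has a single imaginary frequency of 1648i cm-1, and of the stretching of the four forming and breaking bonds in the imaginary mode, C6-H7 makes up 52%.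

A length alone does not say how far a bond has come, so a measure is needed: by bond order is meant the Wiberg bond order in the IAO basis, by charge the IAO charge. For the two breaking bonds, C6-C1 stands at 59% of its change in bond order at the transition state and O7-H7 stands at 53% of its change in bond order. For the two forming bonds, C1-O7 stands at 40% of its change in bond order and C6-H7 stands at 31% of its change in bond order. Over the whole set, the four forming and breaking bonds have made 46% of their change in bond order on average. As to the place of the saddle point on the path, the blind forecast that the transition state would be central holds: the saddle point is central.

Now the height, and a height needs a convention: barriers are counted from the complex of the two partners; unless something else is named they are given in electronic energy, in the gas phase, at B3LYP-D3(BJ)/def2-SVP. What does it cost to bend each partner into shape? In the calculation, the electronic distortion energy of partner A at B3LYP-D3(BJ)/def2-SVP in the gas phase, 24.8 kcal/mol, is smaller than that of partner B, 33.2 kcal/mol. What comes back from their contact is an electronic interaction energy of -9.1 kcal/mol between the two distorted partners at the transition state at B3LYP-D3(BJ)/def2-SVP in the gas phase. How does the result depend on the functional? Single points on the same structures yield a 63.1 kcal/mol barrier in electronic energy above the complex of the two partners at M06-2X/def2-TZVP//B3LYP-D3(BJ)/def2-SVP in the gas phase. The other functional yields a 62.9 kcal/mol barrier in electronic energy above the complex of the two partners at ωB97M-V/def2-TZVP//B3LYP-D3(BJ)/def2-SVP in the gas phase. The far end of the path lies at a -30.5 kcal/mol reaction energy in electronic energy between the minima at the two ends of the path at B3LYP-D3(BJ)/def2-SVP in the gas phase. The climb itself comes out as a 57.7 kcal/mol barrier in electronic energy above the complex of the two partners at B3LYP-D3(BJ)/def2-SVP in the gas phase. The blind forecast of 50.0 kcal/mol for the barrier in electronic energy above the complex of the two partners at B3LYP-D3(BJ)/def2-SVP in the gas phase came out 7.7 kcal/mol too low.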